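`C1CC[C:6]([CH3:3])([N+:4](=[O:7])[O-:8])C1`

Which bonds have to be made and broken between H3, C3, C6, N4 and O8 in this reaction: `C1CC[C:6]([CH3:3])([N+:4](=[O:7])[O-:8])C1>>C1CC[C:6](=[CH2:3])C1.[N:4](=[O:7])[OH:8]`? As drawn, from left to right, this step is a five-centre loss of nitrous acid from a nitroalkane.

Start with the reactant, `[CH3:3][C:6]1([N+:4](=[O:7])[O-:8])CCCC1`. You have a cyclopentane ring of five carbons, and one of them, C6, carries two groups: a methyl group, whose carbon is C3, and a nitro group, whose nitrogen is N4. How many hydrogens does C6 have? None: its four bonds go to C3, to N4 and to its two ring neighbours. C3 bears three hydrogens, and H3 is the one that moves. N4 is bonded to two oxygens, O7 by a drawn double bond and O8 by a drawn single bond. The formal charges sit there too: plus on N4, minus on O8.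

Now to the question. One bond forms, H3-O8. Two bonds break, H3-C3 and C6-N4. And C3-C6 rises to a double bond. Where do these atoms stand in the reactant? O8 is on N4, N4 is on C6, C6 is on C3, and C3 holds H3: a chain of five atoms, and the new bond H3-O8 joins its two ends.

What comes out? Two neutral molecules. One is `[CH2:3]=[C:6]1CCCC1`, with the ring intact and a new double bond from the ring carbon C6 to C3, which now bears two hydrogens. The other is `[O:7]=[N:4][OH:8]`, nitrous acid, in which O8 bears the former H3 and neither N4 nor O8 has a formal charge.

Electronic energies in the gas phase, barriers from the reactant at its lowest located minimum; both levels on geometries from B3LYP-D3(BJ)/def2-SVP. At M06-2X/def2-TZVP this step's barrier is 46.7 kcal/mol, at ωB97M-V/def2-TZVP 44.9 kcal/mol: a move by -1.8 kcal/mol. Its class, 37 steps computed alike, has a median of -1.5 kcal/mol for that change, with eight of ten from -1.8 kcal/mol to -1.2 kcal/mol: this step lies at the lower edge of that span. In eight of ten or more of these steps the class's median, added to the barrier at M06-2X/def2-TZVP, gave the barrier at ωB97M-V/def2-TZVP to within 0.3 kcal/mol: on a next step of the class computed alike allow for that much. This step's own sum, 45.2 kcal/mol, misses its barrier at ωB97M-V/def2-TZVP by 0.3 kcal/mol: within the allowance; without the median added the miss is 1.8 kcal/mol; this step is one of the 37 steps counted.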